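Which transition state, chair or boat, gives the lower barrier when `C=C(OC)OCC(=C)c1ccoc1` rearranges to `C=C(CCC(=O)OC)c1ccoc1`, and how do the two transition states differ?

The answer starts from the labelled reactant, `CO[C:6](=[CH2:5])[O:4][CH2:2][C:3](c1ccoc1)=[CH2:8]`. C6 carries a methoxy group, is double-bonded to the methylene end C5 and is bonded to O4. O4 is bonded to the methylene carbon C2, and C2 to C3. C3 carries a furan ring and is double-bonded to the other methylene end, C8. So the two ends that must meet, C5 and C8, bear only hydrogens, while the groups sit on the inner atoms C6 and C3.

The reaction is `CO[C:6](=[CH2:5])[O:4][CH2:2][C:3](c1ccoc1)=[CH2:8]>>CO[C:6]([CH2:5][CH2:8][C:3](c1ccoc1)=[CH2:2])=[O:4]`. Read from left to right, C5-C8 forms and O4-C2 breaks. C6-O4 rises to a double bond, C2-C3 rises to a double bond, C5-C6 drops to a single bond and C3-C8 drops to a single bond. The product is an ester whose methoxy group stays on C6, and the furan ring stays on C3. Both paths share these bond changes, and on each the reacting atoms C5, C6, O4, C2, C3 and C8 form a ring of six atoms at the transition state. The fork lies in the shape of that ring alone: chair on the one path, boat on the other.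

The forecaster reasoned that a boat would force eclipsing along the forming and breaking bonds and an unfavourable face-to-face arrangement of the two ends. The forecaster argued that substituents on the terminal carbons would be what could erode a preference for the chair, and that the unsubstituted C5 and C8 would bring no such effect. The forecaster judged that the furan ring on C3 and the methoxy group on C6 would hardly tell the two shapes apart. The forecaster expected that the chair path would have the lower barrier, and that the gap would be the one of the unsubstituted parent system.

Barriers are counted from the reactant at its lowest located minimum; unless something else is named they are given in electronic energy, in the gas phase, at ωB97M-V/def2-TZVP//B3LYP-D3(BJ)/def2-SVP. On the order of the two paths, the blind forecast that the chair path would have the lower barrier holds: the barrier in electronic energy above the reactant at its lowest located minimum at ωB97M-V/def2-TZVP//B3LYP-D3(BJ)/def2-SVP in the gas phase on the boat path, 27.5 kcal/mol, is higher than that on the chair path, 25.1 kcal/mol. The blind forecast of 5.0 kcal/mol for the gap by which the chair path would lie below the other, both barriers taken in electronic energy above the reactant at its lowest located minimum at ωB97M-V/def2-TZVP//B3LYP-D3(BJ)/def2-SVP in the gas phase, came out 2.6 kcal/mol too large.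

In the calculation, the barrier in electronic energy above the reactant at its lowest located minimum at ωB97M-V/def2-TZVP//B3LYP-D3(BJ)/def2-SVP in the gas phase of the chair path lies 2.4 kcal/mol below that of the boat path, and the chair path is favoured over the boat path, of the paths computed. The two paths share reactant and product, and the reaction energy in electronic energy between the separate, relaxed molecules of the two sides at ωB97M-V/def2-TZVP//B3LYP-D3(BJ)/def2-SVP in the gas phase on the boat path, -36.8 kcal/mol, and that on the chair path, -36.8 kcal/mol, are about the same.

For the transition states, bond orders are Wiberg bond orders in the IAO basis and charges are IAO charges, at B3LYP-D3(BJ)/def2-SVP. The transition state is early in both paths. The two paths are about the same in the mean share of their change in bond order that the two forming and breaking bonds have made, the charge on O4, the charge on C2 and the charge on C8, all at the transition state.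

One difference is the synchronicity: the synchronicity at the chair transition state, 0.82, is larger than that at the boat transition state, 0.72. O4-C2 is further along than C5-C8 at the boat transition state. The other difference sits on C5: the charge on C5 at the boat transition state, -0.39 e, is more negative than that at the chair transition state, -0.36 e.

A last pair of barriers remains to be read. The barrier in electronic energy above the reactant at its lowest located minimum at B3LYP-D3(BJ)/def2-SVP in the gas phase on the boat path, 22.3 kcal/mol, is higher than that on the chair path, 20.9 kcal/mol.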